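`C=[CH2:2].[H]/N=[C:4](/C)[N:3](C)N`

The ring of atoms in which the bonds change holds four atoms at the saddle point: C2, H2, N3 and C4. The step as drawn: `C=[CH2:2].[H]/N=[C:4](/C)[N:3](C)N>>C[NH:3]N.[H]/N=[C:4](/C)[CH:2]=C`. What changes in this step is this: a carbon-carbon bond forms, a hydrogen-nitrogen bond forms, a carbon-hydrogen bond breaks and a carbon-nitrogen bond breaks; the class of this step holds steps that start from two molecules, taken from a public data set and computed anew, that share one pattern of such changes with it. For the class it counts which bonds change and which of them share an atom, nothing else in the molecules; no member has more than 10 non-hydrogen atoms.

Note to self, go through the partners atom by atom. One molecule is ethene, `C=[CH2:2]`: C2 carries H2, one further hydrogen and a double bond to a methylene end. The other molecule is `[H]/N=[C:4](/C)[N:3](C)N`. Its C4 carries a methyl group, a double bond to an imine nitrogen with one hydrogen on it, and a single bond to N3. N3 carries a methyl group and an amino group with two hydrogens. N3 itself bears no hydrogen as drawn, and neither molecule has a formal charge. Ethene brings C2 and H2; the other molecule brings N3 and C4. Now the changes, all in the same step. C4-C2 forms, joining the ethene carbon to the imine carbon, and N3-C4 breaks at that same imine carbon. H2 changes partner: C2-H2 breaks and N3-H2 forms. Two separate molecules come out, `C[NH:3]N` and `[H]/N=[C:4](/C)[CH:2]=C`. C4 now bears a vinyl group, built on C2, in the place of N3. N3 now bears the former H2, and that molecule is methylhydrazine.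

One level throughout, B3LYP-D3(BJ)/def2-SVP, geometries and harmonic frequencies included; 298.15 K, ideal gases at 1 atm each; in this class two molecules meet at the saddle point; each barrier is taken from the separated molecules. To reach a free energy of activation the electronic barrier is corrected for zero-point energy, for thermal enthalpy and, through minus the temperature times its change, for entropy. In free energy the barrier of this step reads 84.7 kcal/mol, in electronic energy 75.2 kcal/mol: they differ by the correction, +9.5 kcal/mol. +11.5 kcal/mol is the entropy term by itself: where two molecules moved and turned freely, one unit does so at the saddle point, and the rest has become vibration. 130 of this class's steps give a median correction of +9.7 kcal/mol; their middle four fifths span +8.3 kcal/mol to +11.2 kcal/mol; the step told here lies inside that range. The rule to carry over: electronic barrier plus 9.7 kcal/mol gives the barrier in free energy, within 1.5 kcal/mol for at least four in five counted steps. For this step the sum is 84.9 kcal/mol, the computed barrier 84.7 kcal/mol: a gap of 0.2 kcal/mol, inside the margin.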